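Here is the molecule: `Cc1cnc(NC(=O)C2CC2)nc1-c1c[nH]c2c(NC(=O)[C:6](C)(C)[N:1]3[CH2:4][CH2:7][N:5]([CH3:2])[CH2:3][CH2:8]3)cccc12`. Begin at the cyclopropane, whose amide leads to a pyrimidine ring bearing a methyl group. That ring is joined to an indole, and the benzene part of the indole carries a second amide. Follow this amide to C6, a carbon with its own methyl groups, and the next bond reaches N1. There you stand on the ring C4-C7-N5-C3-C8-N1, with methyl C2 on N5. What does this ring do? What happens here is a piperazine ring leaving its chair. In the chair, C2 on N5 is axial and C6 on N1 is equatorial. The neural network potential OrbMol v2 gave energies and geometries alike. The path starts from this chair, which need not be the lower one. From the chair the ring goes over to a twist-boat.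

The forecaster first read the ring as a saturated diamine and took the cyclohexane route from chair to twist as the model, only somewhat softer. Its carbon-nitrogen bonds were shorter, the forecaster reasoned, but the nitrogens carried fewer substituents, and their lone pairs removed some eclipsing and cross-ring contacts. The start did not look like the best chair: axial methyl C2 seemed to suffer syn-axial contacts with hydrogens on C4 and C8, and leaving the chair was thought to release part of that strain, lowering both barrier and endpoint. The fully substituted C6 on N1 was judged to pull the opposite way, crowding C4 and C8 and making flattening at N1 cost a little, though crowding had already flattened N1 somewhat, which eased the passage. The amide and the distant heteroaromatic part were taken as spectators, apart from a weak contact between the amide hydrogen and N1 that was likely to persist. Weighing these, the forecaster committed to a barrier and an endpoint both a little under those of the plain ring.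

The potential learned to reproduce ωB97M-V/def2-TZVPD energies and forces. The ring's puckering amplitude moves from 0.56 Å through 0.54 Å at the saddle point to 0.76 Å. How far up does the ring go? Read electronic energy, gas phase, counted from the starting form, unless said otherwise. The calculation gives a climb of 12.0 kcal/mol in electronic energy to the saddle point and a barrier of 12.4 kcal/mol in free energy at 298 K, low modes after Grimme. Only one starting conformer was followed. On the barrier in electronic energy the forecaster said 9.5 kcal/mol, which is 2.5 kcal/mol too low. That leaves a barrier of 6.9 kcal/mol in electronic energy for the way back. And the far end of the path? The step ends 5.1 kcal/mol above its start in electronic energy. In free energy at 298 K the end lies at 4.9 kcal/mol against the start. For end minus start in electronic energy the guess was 4.5 kcal/mol, 0.6 kcal/mol too low. What do the nitrogens do along the way? In the chair the angle sum at N1 is about 340°, at the saddle point 349°, in the twist-boat about 340°. At the saddle point the total of the bond angles around N5 comes to 338°; it is about 335° in the chair and about 335° in the twist-boat. This is the first leg of a ring inversion; the way on to the other chair was not computed.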